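Which groups sit on or next to the reacting atoms of `C[C:6]1=[C:8](C2CCCC2)[CH2:7][C:9](=[O:5])[CH2:2]1>>C[C:6]([C:8](C1CCCC1)=[CH2:7])=[CH2:2].[C-:9]#[O+:5]`? The ketone on the left is a five-membered ring. Its carbonyl carbon C9 carries the oxygen O5 and stands between two methylene groups, C2 and C7. The other two ring atoms, C6 and C8, share the ring double bond. C6 bears a methyl group and is joined to C2, while C8 bears a cyclopentyl group and is joined to C7. Each alkene carbon therefore has one methylene neighbour, and each methylene group has the carbonyl carbon as its other ring neighbour.

What leaves the ring? On the right, C9 and O5 stand alone as carbon monoxide, `[C-:9]#[O+:5]`, drawn with a formal minus charge on C9 and a formal plus charge on O5. C9 has to give up both of its ring bonds, so C7-C9 breaks and C2-C9 breaks. Two bonds break, none forms, and one molecule becomes two. C9-O5 rises to a triple bond.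

What becomes of the four carbons left behind? They make up the open chain of the diene `[CH2:2]=[C:6](C)[C:8](=[CH2:7])C1CCCC1`, with C2 and C7 as its methylene ends. C7-C8 rises to a double bond and C6-C2 rises to a double bond, and C8-C6 drops to a single bond. The ring double bond has thus moved outward to both ends of the chain.

Which atoms stay out of all this? The methyl group stays on C6 and the cyclopentyl group stays on C8, and neither carries a label. C2 and C7 each keep their two hydrogens.

How high is the saddle point of this step?

Energies are electronic, at B3LYP-D3(BJ)/def2-SVP; the barrier is counted from the minimum at the reactant end of the path; each number in a solvent rests on single points at the gas-phase geometries and is set against the gas phase; 0.5 kcal/mol or less counts as about the same.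

For this extrusion of carbon monoxide, the calculation finds a barrier of 56.4 kcal/mol in the gas phase.

With the conductor-like model, acetonitrile raises the barrier by 2.2 kcal/mol; toluene raises it by 1.2 kcal/mol.

With SMD, acetonitrile raises the barrier by 4.0 kcal/mol; toluene raises it by 3.3 kcal/mol.

The two continuum models part most for toluene: SMD gives a barrier 2.1 kcal/mol higher than the conductor-like model.

By charge is meant the IAO charge.

The labelled atoms are the ring carbons C2, C6, C7, C8 and C9 and the carbonyl oxygen O5 as drawn: C7-C9 and C2-C9 break, C7-C8 and C6-C2 rise to double bonds, C8-C6 drops to a single bond, and C9-O5 rises to a triple bond.

Signs aside, the labelled atoms bear 0.41 e less charge at the transition state than at the reactant end of the path.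

Of every 100 steps computed alike whose labelled atoms bear over 0.10 e less charge, signs aside, at the transition state, acetonitrile in the conductor-like model lowers the barrier in 31, leaves it about the same in 35 and raises it in 34: this step is one of the 34 with the higher barrier; in SMD acetonitrile raises this step's barrier.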